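In `C[C:3](C)=[N+:6]=[N-:8].CCO[CH:2]=[C:5](C)C>>CCO[C@@H:2]1[N:8]=[N:6][C:3](C)(C)[C:5]1(C)C`, two bonds have to be made, C3-C5 and N8-C2, and none is broken outright. C3-N6 drops to a single bond, and C5-C2 drops to a single bond. As drawn, from left to right, this step is a 1,3-dipolar cycloaddition of a diazo compound to an alkene.

The left-hand partner, `C[C:3](C)=[N+:6]=[N-:8]`, has the chain C3, N6, N8, with two methyl groups on C3; N6 carries the formal positive charge and N8 the formal negative one. The other partner, `CCO[CH:2]=[C:5](C)C`, has its double bond between C2 and C5: C2 carries an ethoxy group and one hydrogen, and C5 carries two methyl groups. Reading the labels across the arrow, C3 is joined to C5 and the end nitrogen N8 is joined to C2, so a ring closes. The ring in `CCO[C@@H:2]1[N:8]=[N:6][C:3](C)(C)[C:5]1(C)C` has five atoms: C2, N8, N6, C3 and C5. N6-N8 is drawn double on both sides of the arrow, and the formal charges of the left-hand side are absent from the drawing on the right. C3-C5 joins two carbons that each carry two methyl groups, whereas N8-C2 joins a nitrogen to the carbon with the ethoxy group and its hydrogen.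

To follow the path, one convention is needed: energies are given in electronic energy at B3LYP-D3(BJ)/def2-SVP in the gas phase and a barrier is counted from the complex of the two partners, unless something else is named. Likewise, bond orders are Wiberg bond orders in the IAO basis. The pairs to watch along the way are C3 with C5 and N8 with C2. The point at 3% of the stretch of the path in which the bonds change has an electronic energy at B3LYP-D3(BJ)/def2-SVP in the gas phase of 12.1 kcal/mol above the complex of the two partners, with 2.67 Å for C3-C5 (bond order 0.06), 2.59 Å for N8-C2 (0.06).

Where does the transition state lie on this path? The transition state comes at 34% of the stretch of the path in which the bonds change. How high does it stand? The climb to it comes out as a 21.5 kcal/mol barrier above the complex of the two partners, in electronic energy at B3LYP-D3(BJ)/def2-SVP in the gas phase. Beside it stands a 23.9 kcal/mol barrier above the complex of the two partners, in electronic energy at ωB97M-V/def2-TZVP//B3LYP-D3(BJ)/def2-SVP in the gas phase. Is this transition state early or late? Early or late is judged here by the bond orders: on average the two forming bonds have come 32% of their way at the transition state (early under 40%, late over 60%), which makes it early; the place on the way, in per cent of the stretch, is a second measure. Along the path the bonds change in one stage.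

Then C3, C5, N8 and C2 are the atoms to read again. The point at 75% of the stretch of the path in which the bonds change has an electronic energy at B3LYP-D3(BJ)/def2-SVP in the gas phase of 0.4 kcal/mol below the complex of the two partners, with 1.81 Å for C3-C5 (bond order 0.83), 1.92 Å for N8-C2 (0.69). From the point at 75% of that stretch the energy has 24.0 kcal/mol yet to fall to the minimum at the product end of the path. The calculation gives the step a reaction energy of -24.4 kcal/mol between the minima at the two ends of the path, in electronic energy at B3LYP-D3(BJ)/def2-SVP in the gas phase. With the geometries unchanged, a better level, ωB97M-V/def2-TZVP, gives this step a reaction energy of -34.3 kcal/mol.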